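Student: When this four-membered ketone falls apart into two small molecules, which bonds change, in what order, and how high is the way over?

Tutor: Let us begin with the drawing itself: `O=[C:9]1[CH2:1][C@H:5](OC(F)(F)F)[CH2:4]1`. The ring holds four carbon atoms. C9 is the carbonyl carbon, with its double bond to oxygen. On either side of C9 sit the two methylene carbons, C1 and C4. Across the ring from C9, joined to both C1 and C4, stands C5, which carries one hydrogen and the trifluoromethoxy group.

Now compare the two sides of the arrow. On the right stand the ketene `[CH2:1]=[C:9]=O`, which holds C9 and C1, and the alkene `[CH2:4]=[CH:5]OC(F)(F)F`, which holds C5 and C4, with the trifluoromethoxy group still on C5. Two ring bonds must break for that: C1-C5 and C4-C9. The other two ring bonds stay: C1-C9 rises to a double bond, and C5-C4 rises to a double bond.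

The step drawn here, read from left to right, is a [2+2] cycloreversion of a cyclobutanone to a ketene and an alkene.

Take first the reasoning of a forecaster who had only the structures and the bonds that change to go on. The forecaster reasoned that the two breaking bonds would not behave alike. Stretching C1-C5 would leave negative charge on C1 and positive charge on C5. The carbonyl next door should take up the negative charge, and the oxygen on C5 should ease the positive one. The trifluoromethyl group should temper that help from the oxygen. Stretching C4-C9 would put charge on a plain methylene and on the carbonyl carbon itself. The forecaster judged that much worse. The forecaster concluded that C1-C5 would change before C4-C9. The forecaster pictured a path in two stages through one transition state: C1-C5 cleavage and then C4-C9 cleavage.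

The forecaster argued that breaking two carbon-carbon bonds of a small ring would be costly. The oxygen and the carbonyl should lower that cost, but the trifluoromethoxy group should give only weak help. The forecaster reasoned that a strongly uphill step should lean toward the products. C4-C9 should still be largely intact at the saddle, and the forecaster judged the transition state central.

Now we can walk along the path with the calculation. The level is B3LYP-D3(BJ)/def2-SVP in the gas phase and the energies are given in electronic energy, unless something else is named; a barrier is counted from the minimum at the reactant end of the path. The charges are IAO charges and the bond orders are of Wiberg's kind, in the IAO basis.

Keep your eye on the two ring bonds that break, C1-C5 and C4-C9, and read the length and the bond order of each. Our first stop is on the way up. 50% into the stretch of the path in which the bonds change, the electronic energy at B3LYP-D3(BJ)/def2-SVP in the gas phase stands at 49.8 kcal/mol above the minimum at the reactant end of the path; C1-C5 is 2.50 Å long (bond order 0.40), C4-C9 is 1.65 Å long (0.75).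

Where, then, is the top of the path? The transition state comes at 58% of the stretch of the path in which the bonds change. For its height, the calculation gives a barrier in electronic energy above the minimum at the reactant end of the path at B3LYP-D3(BJ)/def2-SVP in the gas phase that comes to 50.6 kcal/mol. Beside it stands a barrier in electronic energy above the minimum at the reactant end of the path at ωB97M-V/def2-TZVP//B3LYP-D3(BJ)/def2-SVP in the gas phase that comes to 56.7 kcal/mol. As for the height, the blind forecast of 47.0 kcal/mol for the barrier in electronic energy above the minimum at the reactant end of the path at B3LYP-D3(BJ)/def2-SVP in the gas phase came out 3.6 kcal/mol too low.

Does the saddle lie near one end of the bond changes, or between them? The blind forecast that the transition state would be central holds: judged by how far the bond changes have come, the transition state is central.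

Next comes the part of your question about order: do the two bonds change together or one after the other? C1-C5 reaches half of its change at 43% of the stretch of the path in which the bonds change, and C4-C9 reaches half of its change at 66% of that stretch. At the transition state, C4-C9 is less advanced than C1-C5. Concerning the sequence, the blind forecast that C1-C5 would change before C4-C9 along the path holds: along the path C1-C5 changes before C4-C9. The forecast that the path would run in two stages does not hold: along the path the bonds change in one stage.

Past the saddle, the same two ring bonds are the ones to read once more. 76% into the stretch of the path in which the bonds change, the electronic energy at B3LYP-D3(BJ)/def2-SVP in the gas phase stands at 45.6 kcal/mol above the minimum at the reactant end of the path; C1-C5 is 2.73 Å long (bond order 0.08), C4-C9 is 2.01 Å long (0.31). The point at 76% of that stretch is not the path's end: its energy stands 22.1 kcal/mol above the minimum at the product end of the path. The step as a whole has a reaction energy of 23.5 kcal/mol in electronic energy between the minima at the two ends of the path at B3LYP-D3(BJ)/def2-SVP in the gas phase.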